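Which bonds have to be made and broken between the labelled atoms in `CCC[C@:8]1(c2ccccc2)[CH2:6][C:3](=O)[O:4]1>>CCC[C:8](c1ccccc1)=[O:4].O=[C:3]=[CH2:6]`?

The step drawn here, read from left to right, is a [2+2] cycloreversion of a beta-lactone to a ketene and a carbonyl compound.

Take the bonds one at a time and read them off the two sides. C6-C8 breaks, and O4-C3 breaks. Those are the two bonds that are gone. No pair of atoms that stands apart on the left becomes bonded on the right, and what is new on the product side is a second bond between atoms already joined. C6-C3 rises to a double bond, and C8-O4 rises to a double bond.

Now the molecules that carry these bonds. On the left stands one molecule, the beta-lactone `CCC[C@:8]1(c2ccccc2)[CH2:6][C:3](=O)[O:4]1`, whose four-membered ring is made of C8, C6, C3 and O4. C3 is its carbonyl carbon, with an oxygen outside the ring that bears no label. C6 is a methylene carbon with two hydrogens. C8 holds a phenyl ring and a propyl chain, and it is a stereocentre as drawn.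

On the right stand two molecules. One is the ketone `CCC[C:8](=[O:4])c1ccccc1`, in which C8 is the carbonyl carbon and O4 the carbonyl oxygen, and C8 is a stereocentre no longer. The other is the ketene `[CH2:6]=[C:3]=O`, with C3 in the middle of its chain and C6 as its methylene end.

Everything here is at B3LYP-D3(BJ)/def2-SVP in the gas phase, the geometries and harmonic frequencies too; the two reaction energies told here are taken between the separate, relaxed molecules of the two sides, as the product side's energy less the reactant side's; the class is one in which one molecule becomes two.

This step has an electronic reaction energy of 26.1 kcal/mol; with zero-point energy it stands at 21.2 kcal/mol: a correction of -4.9 kcal/mol.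

The correction is a change in zero-point energy, the energy that every vibration keeps even at absolute zero: where one molecule splits, some of its vibrations turn into translation and rotation of the two parts, which takes from the product side's zero-point energy.

Taking every class together, over 8,144 computed steps in which one molecule becomes two, none larger than 24 non-hydrogen atoms, the correction has a median of -3.8 kcal/mol, and four in five lie between -5.0 kcal/mol and -2.4 kcal/mol; without a class to go by, the estimate is the electronic reaction energy less 3.8 kcal/mol, give or take 1.4 kcal/mol.

Set apart as this class, 167 counted steps show a median correction of -5.1 kcal/mol, with -5.8 kcal/mol to -4.6 kcal/mol for four in five; this step's own correction lies inside that range.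

The class's rule gives a further step's reaction energy with zero-point energy as its electronic reaction energy less 5.1 kcal/mol, give or take 0.7 kcal/mol (how far that range reaches from its median); the two margins come from how far the corrections scatter; the error of the level itself is in neither.

Here the rule by the count of molecules yields 22.3 kcal/mol and the calculation 21.2 kcal/mol: a gap of 1.1 kcal/mol, inside that rule's margin of 1.4 kcal/mol.

By the class's median, 26.1 kcal/mol less 5.1 kcal/mol, the estimate for this step is 21.0 kcal/mol: a gap of 0.2 kcal/mol to the computed 21.2 kcal/mol, inside the class's margin of 0.7 kcal/mol; on this step the class's rule is the closer of the two.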